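`C[C:6]#[N+:1][CH2-:8].COC(=O)C[C:4](C)=[CH2:3]>>COC(=O)C[C@@:4]1(C)[CH2:8][N:1]=[C:6](C)[CH2:3]1`

`C[C:6]#[N+:1][CH2-:8].C[C:4](Oc1ccccc1)=[CH2:3]>>C[C:6]1=[N:1][CH2:8][C@:4](C)(Oc2ccccc2)[CH2:3]1`

Taken from left to right as drawn, each of the two reactions is a 1,3-dipolar cycloaddition of a nitrile ylide to an alkene.

Single change between the structures: the group on C4, which is (methoxycarbonyl)methyl in the (methoxycarbonyl)methyl member and phenoxy in the phenoxy member. The left-hand side of each member holds two molecules. One is the nitrile ylide, the same in both: C6 carries a methyl group and is triple-bonded to N1, which bears the formal plus charge, and N1 is joined to C8, a methylene carbon with the formal minus charge. The other is an alkene with a methylene end at C3, double-bonded to C4, and C4 also carries a methyl group and the varied group. The right-hand side of each member is one neutral molecule with a five-membered ring holding one nitrogen. That ring runs C3, C4, C8, N1, C6 and back to C3. C6-C3 and C8-C4 are the two new bonds. C3-C4 drops to a single bond, and the triple bond at N1 is a double bond to C6 on the right. No two atoms bonded on the left are unbonded on the right. In the (methoxycarbonyl)methyl member a methylene carbon stands directly on C4, and the ester group hangs on that methylene. In the phenoxy member an oxygen stands directly on C4, and the phenyl ring hangs on that oxygen. On either side the varied group is attached at C4, itself an atom whose bonds change.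

Right-hand side less left-hand side, taken between the separate, relaxed molecules of the two sides: that is either member's reaction energy; reaction energies are ranked with their signs, the more negative being the lower, and not ranked at 1.0 kcal/mol or less apart; the same structures, those optimised in the gas phase, are used in both media; only the medium changes; the reaction energies stay electronic and at B3LYP-D3(BJ)/def2-SVP.

The reaction energies in the gas phase are -73.6 kcal/mol (the (methoxycarbonyl)methyl member) and -67.7 kcal/mol (the phenoxy member): a difference of 5.9 kcal/mol, and the (methoxycarbonyl)methyl member lies lower.

The (methoxycarbonyl)methyl member has a reaction energy of -73.3 kcal/mol in a conductor-like polarizable continuum model of toluene, the phenoxy member one of -67.9 kcal/mol; the (methoxycarbonyl)methyl member's reaction energy is the lower of the two, by 5.4 kcal/mol.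

The difference, the phenoxy member's reaction energy less the (methoxycarbonyl)methyl member's, is itself a reaction energy: that of a formal exchange, the phenoxy member's reaction run forwards and the (methoxycarbonyl)methyl member's run backwards.

Between the gas phase and the conductor-like model of toluene the shifts in reaction energy are +0.3 kcal/mol for the (methoxycarbonyl)methyl member, -0.2 kcal/mol for the phenoxy member; with its sign, the difference is +5.9 kcal/mol before and +5.4 kcal/mol after the change, 0.5 kcal/mol apart.

For 328 counted pairs from 315 reactions of the class, the median sizes are 0.3 kcal/mol for the shift of a reaction energy and 0.2 kcal/mol for the change of a difference; in eight pairs out of ten the change stays at 0.3 kcal/mol or less; for the 225 pairs that can be ranked in the gas phase, the ranking in the conductor-like model of toluene is the same in 220, reversed in none and too close to call in 5; the pairs counted for the class include this pair.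

If a further pair from the class is to be judged, the difference in the gas phase is kept as the estimate in the conductor-like model of toluene, with 0.3 kcal/mol either way covering eight cases out of ten; in 220 of the 225 ranked pairs the lower member stays the same; one reaction energy alone shifts by 0.3 kcal/mol in the median, more than the 0.2 kcal/mol of a difference but short of double; the 0.3 kcal/mol reflects how the differences scatter, not how accurate the continuum model is.

This pair: a change of 0.5 kcal/mol in the difference, outside the 0.3 kcal/mol that covers eight pairs in ten; and the (methoxycarbonyl)methyl member keeps the lower reaction energy from the gas phase to the conductor-like model of toluene.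

How often such an estimate holds was counted on some computed cases of the class; for further cases it may hold less often.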